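`C[n:9]1[c:6](N)[cH:7][c-:2][nH+:5]1`

I start with the ring of atoms in which the bonds change. Five atoms make it up at the saddle point: N9, C6, C7, C2 and N5. I write the reactant with its labels, `C[n:9]1[c:6](N)[cH:7][c-:2][nH+:5]1`. N9 carries a methyl group. C6 carries an amino group. C2 is drawn with a negative charge, and N5 beside it is drawn with a positive charge and a hydrogen. The product is `C/[N:9]=[C:6](\N)[CH:7]=[C:2]=[NH:5]`, an open chain.

Now I go bond by bond. N9-N5 breaks. That is the only bond that is lost, and no new bond forms. The other four bonds of the ring are redrawn, and I read them off the product. C6-N9 rises to a double bond. N5-C2 rises to a double bond. C7-C2 rises to a double bond. C6-C7 drops to a single bond. The formal charges on C2 and N5 are gone in the product. So the chain runs N9, C6, C7, C2, N5, with C2 holding two double bonds.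

The step is clear. Now the energies. I fix the convention once: unless something else is named, an energy here is an electronic energy at B3LYP-D3(BJ)/def2-SVP in the gas phase, and a barrier is counted from the minimum at the reactant end of the path. The saddle point and the minima on both sides were optimised at that level; every other level is a single point on those geometries.

My questions are these. How high is the barrier at the geometry's own level? What do the other levels give on the same set of geometries? How many kilocalories does the number move from level to level?

I take the barriers as one set: on the geometries optimised at B3LYP-D3(BJ)/def2-SVP, the saddle point's and those of the minima on both sides, the barrier in electronic energy above the minimum at the reactant end of the path in the gas phase comes to 9.1 kcal/mol at B3LYP/def2-SVP, 14.4 kcal/mol at M06-2X/def2-TZVP, 14.0 kcal/mol at ωB97M-V/def2-TZVP and 9.2 kcal/mol at B3LYP-D3(BJ)/def2-SVP.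

Next, the reaction energies. At the geometry's own level the calculation gives a reaction energy of -25.0 kcal/mol in electronic energy between the minima at the two ends of the path at B3LYP-D3(BJ)/def2-SVP in the gas phase. With the dispersion term left out it gives a reaction energy of -26.0 kcal/mol in electronic energy between the minima at the two ends of the path at B3LYP/def2-SVP//B3LYP-D3(BJ)/def2-SVP in the gas phase. The next functional gives a reaction energy of -26.9 kcal/mol in electronic energy between the minima at the two ends of the path at M06-2X/def2-TZVP//B3LYP-D3(BJ)/def2-SVP in the gas phase. The third gives a reaction energy of -25.1 kcal/mol in electronic energy between the minima at the two ends of the path at ωB97M-V/def2-TZVP//B3LYP-D3(BJ)/def2-SVP in the gas phase.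

Now the shifts of the barrier, in the same order of levels. On the dispersion term, at B3LYP-D3(BJ)/def2-SVP, in electronic energy, the D3(BJ) dispersion term moves the barrier, counted from the minimum at the reactant end of the path, by 0.2 kcal/mol, which counts as about the same. For the second functional, going from B3LYP-D3(BJ)/def2-SVP to M06-2X/def2-TZVP//B3LYP-D3(BJ)/def2-SVP, in electronic energy in the gas phase, raises the barrier, counted from the minimum at the reactant end of the path, by 5.2 kcal/mol. For the third, going from B3LYP-D3(BJ)/def2-SVP to ωB97M-V/def2-TZVP//B3LYP-D3(BJ)/def2-SVP, in electronic energy in the gas phase, raises the barrier, counted from the minimum at the reactant end of the path, by 4.8 kcal/mol.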